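`C=C[C:6]#[N+:5][O-:2].c1coc([C:7]#[N:9])n1`

The ring in which the bonds change has five atoms, C6, N5, O2, C7 and N9, and it arises in the reaction `C=C[C:6]#[N+:5][O-:2].c1coc([C:7]#[N:9])n1>>C=C[c:6]1[n:5][o:2][c:7](-c2ncco2)[n:9]1`. The step drawn here, read from left to right, is a 1,3-dipolar cycloaddition of a nitrile oxide to a cyano group. The left side holds two molecules. In the nitrile oxide `C=C[C:6]#[N+:5][O-:2]`, three atoms run in a chain C6, N5, O2: C6 is triple-bonded to N5, N5 carries the formal positive charge and O2 the formal negative charge. A vinyl group stands on C6. In `[N:9]#[C:7]c1ncco1`, a cyano group with carbon C7 and nitrogen N9 stands on an oxazole ring, attached at the ring carbon between the ring oxygen and the ring nitrogen. The right side holds one molecule, `C=C[c:6]1[n:5][o:2][c:7](-c2ncco2)[n:9]1`, an oxadiazole with the vinyl group on C6 and the oxazole ring on C7. Two bonds are new on the product side: C6-N9 forms between the end carbon of the nitrile oxide and the cyano nitrogen, and O2-C7 forms between the oxide oxygen and the cyano carbon. No pair of atoms bonded on the left side is separated on the right. The triple bonds C6-N5 and N9-C7 of the left side stand as bonds of the new ring on the right, and the formal charges on N5 and O2 are gone. Both reaction energies are differences between the separate, relaxed molecules of the two sides, product side less reactant side; the geometries, the harmonic frequencies and the energies all come from one level, B3LYP-D3(BJ)/def2-SVP in the gas phase; in this class two molecules become one. This step's reaction energy is -57.2 kcal/mol in electronic energy and -53.0 kcal/mol with zero-point energy: a correction of +4.2 kcal/mol. Every vibration keeps some energy even at absolute zero, its zero-point energy; one molecule made from two has more vibrations than the two had together. Whatever the class, over 22,029 computed steps in which two molecules become one, the largest with 28 non-hydrogen atoms, +4.5 kcal/mol is the median correction, and from +3.4 kcal/mol to +5.6 kcal/mol lie four in five; without a class to go by, the estimate is the electronic reaction energy plus 4.5 kcal/mol, give or take 1.1 kcal/mol. That count is mostly of cycloadditions, though, and a whole class of any kind can lie outside its margin. Counting this class alone, 66 steps give a median correction of +4.1 kcal/mol, four in five between +3.7 kcal/mol and +5.3 kcal/mol; the step told here stands inside that range. The reaction energy with zero-point energy of a further step of this class is estimated by its electronic reaction energy plus 4.1 kcal/mol, the margin being 1.2 kcal/mol, that range's farthest reach from its median; neither margin says how accurate a reaction energy is at this level: each measures the spread of the correction. Worked on this step, the rule by the count of molecules gives -52.7 kcal/mol; computed: -53.0 kcal/mol; 0.3 kcal/mol apart, inside the count's margin of 1.1 kcal/mol. The class's rule on this step: -57.2 kcal/mol plus 4.1 kcal/mol gives -53.1 kcal/mol, 0.1 kcal/mol from the computed -53.0 kcal/mol, inside the class's margin of 1.2 kcal/mol; on this step the class's rule is the closer of the two.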